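Both sides of this step carry the same atoms, the same bonds and the same drawing, and every ring stays whole from start to end. Here is the molecule: `[c:9]1([cH:3]nc(OC)n[c:4]1[O:5]C)-[c:10]1[c:6]2[cH:2]cc(-c3cccc(c3)O)cc2cc[c:8]1[OH:1]`. A pyrimidine ring with its methoxy groups hangs on a naphthalene ring system, and the naphthalene also carries a hydroxyphenyl group out on its far ring. The motion is a rotation around the bond between two aromatic rings, through the flat form. The bond that turns is C10-C9, the one link between pyrimidine and naphthalene. OrbMol v2 (a neural network potential) provided coordinates and energies. Now look at what flanks that bond. Around C10-C9, C4 bears a methoxy group, C3 bears a hydrogen, C8 bears a hydroxy group and C6 belongs to a fused ring. On the pyrimidine side, O5 is the methoxy oxygen on C4 and H3 is the hydrogen on C3, while the other methoxy group sits between the ring nitrogens, across the ring from C9. On the naphthalene side, O1 is the hydroxy oxygen on C8, and H2 sits on the ring carbon bonded to C6, in the fused ring. The drawing leaves the shape open, and a few questions follow from it. Which atoms must pass each other as the rings go through one plane? How far do the ring planes turn? How near do the flanking atoms come, and what happens to the joining bond? What does the passage cost, and do the ends finish level? In the flat form C8 lines up with C3, and C6 with C4. The angle between the two ring planes moves from about 65° through 13° at the top of the barrier to about 65°. The torsion C8-C10-C9-C4 measures 174° at the top of the barrier. Where C8 passes C3, the nearest approach is O1···H3 at 2.02 Å. At the top of the barrier, where C6 meets C4, H2···O5 is down to 2.03 Å. C10-C9 is 1.48 Å in the starting form, 1.51 Å at the top of the barrier and 1.48 Å in the final form. The angle C6-C10-C9 is 121° in the starting form, 127° at the top of the barrier and 121° in the final form. Those are the shapes along the path, and the energies come next. Barriers count from the starting minimum, as gas-phase electronic energy, save where noted. The passage goes over a saddle point 25.9 kcal/mol above the start in electronic energy, and the same crossing carries a barrier of 26.9 kcal/mol in free energy at 298 K, Grimme's treatment of low modes. A single starting conformer lies behind the barrier. End minus start comes to 0.0 kcal/mol in electronic energy, and the two count as level. The potential approximates ωB97M-V in def2-TZVPD. In free energy at 298 K, the end minus the start is -0.1 kcal/mol. Only this passage was computed, not the one that brings C8 past C4.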